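`CC(=O)N(C)c1cc(C)[n:3][c:7]([N:9]=[N+:1]=[N-:6])c1`

Notes to self on one ring closure. Start with the drawing. The six-membered ring is a pyridine. N3 sits in it, with C7 on one side and a methyl-bearing carbon on the other. C7 carries the azide chain N9, N1, N6, in which N1 has the formal plus charge and N6 the formal minus. On the carbon opposite N3 hangs an amide nitrogen with a methyl and an acetyl group. That group is two bonds away from C7's ring neighbour on one side, and it stays untouched in the drawing.

The reaction: `CC(=O)N(C)c1cc(C)[n:3][c:7]([N:9]=[N+:1]=[N-:6])c1>>CC(=O)N(C)c1cc(C)[n:3]2[c:7](c1)[n:9][n:1][n:6]2`

As drawn, from left to right, this step is an azide-tetrazole ring closure. The new bond is N3-N6, between the ring nitrogen and the end of the chain. The product has a five-membered ring of four nitrogens and one carbon, fused to the six-membered ring.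

The saddle point and the minima on both sides were optimised at B3LYP-D3(BJ)/def2-SVP. Every other level here is a single point on those geometries. Open questions: how high is the saddle point above the open azide, what does the closed product cost or pay, and how far apart are the numbers from level to level?

Energies are given in electronic energy at B3LYP-D3(BJ)/def2-SVP in the gas phase and a barrier is counted from the reactant at its lowest located minimum, unless something else is named. For the climb to the saddle point, the calculation gives a barrier of 19.9 kcal/mol at B3LYP-D3(BJ)/def2-SVP in the gas phase, in electronic energy, above the reactant at its lowest located minimum. The single points go one functional at a time, each with its two basis sets. Here is the first, a barrier of 17.2 kcal/mol at B3LYP-D3(BJ)/6-31G(d)//B3LYP-D3(BJ)/def2-SVP in the gas phase, in electronic energy, above the reactant at its lowest located minimum. Its partner basis set has a barrier of 20.0 kcal/mol at B3LYP-D3(BJ)/def2-TZVP//B3LYP-D3(BJ)/def2-SVP in the gas phase, in electronic energy, above the reactant at its lowest located minimum. The second functional opens with a barrier of 20.7 kcal/mol at M06-2X/6-31G(d)//B3LYP-D3(BJ)/def2-SVP in the gas phase, in electronic energy, above the reactant at its lowest located minimum. Its partner basis set has a barrier of 23.2 kcal/mol at M06-2X/def2-TZVP//B3LYP-D3(BJ)/def2-SVP in the gas phase, in electronic energy, above the reactant at its lowest located minimum.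

Now the closed product against the open azide. The optimisation level itself has a reaction energy of 0.0 kcal/mol at B3LYP-D3(BJ)/def2-SVP in the gas phase, in electronic energy, between the reactant and the product, each at its lowest located minimum. The single points, in the same order, start with a reaction energy of -3.1 kcal/mol at B3LYP-D3(BJ)/6-31G(d)//B3LYP-D3(BJ)/def2-SVP in the gas phase, in electronic energy, between the reactant and the product, each at its lowest located minimum. Next comes a reaction energy of 0.9 kcal/mol at B3LYP-D3(BJ)/def2-TZVP//B3LYP-D3(BJ)/def2-SVP in the gas phase, in electronic energy, between the reactant and the product, each at its lowest located minimum. The second functional opens with a reaction energy of -6.5 kcal/mol at M06-2X/6-31G(d)//B3LYP-D3(BJ)/def2-SVP in the gas phase, in electronic energy, between the reactant and the product, each at its lowest located minimum. Its partner basis set has a reaction energy of -3.1 kcal/mol at M06-2X/def2-TZVP//B3LYP-D3(BJ)/def2-SVP in the gas phase, in electronic energy, between the reactant and the product, each at its lowest located minimum.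

Back to the barrier, each single point now set against the optimisation level, same order again. For the first one, from B3LYP-D3(BJ)/def2-SVP to B3LYP-D3(BJ)/6-31G(d)//B3LYP-D3(BJ)/def2-SVP the barrier, counted from the reactant at its lowest located minimum, falls by 2.7 kcal/mol; both barriers are in electronic energy in the gas phase. For the second, from B3LYP-D3(BJ)/def2-SVP to B3LYP-D3(BJ)/def2-TZVP//B3LYP-D3(BJ)/def2-SVP the barrier, counted from the reactant at its lowest located minimum, moves by 0.1 kcal/mol: the two values count as about the same; both barriers are in electronic energy in the gas phase. Under the second functional, from B3LYP-D3(BJ)/def2-SVP to M06-2X/6-31G(d)//B3LYP-D3(BJ)/def2-SVP the barrier, counted from the reactant at its lowest located minimum, moves by 0.8 kcal/mol: the two values count as about the same; both barriers are in electronic energy in the gas phase. And for the remaining one, from B3LYP-D3(BJ)/def2-SVP to M06-2X/def2-TZVP//B3LYP-D3(BJ)/def2-SVP the barrier, counted from the reactant at its lowest located minimum, rises by 3.3 kcal/mol; both barriers are in electronic energy in the gas phase.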